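The isopropoxy member: `CC(C)O[CH2:1][CH2:8][Se@:4](C)=[O:7]>>CC(C)O[CH:1]=[CH2:8].C[Se:4][OH:7]`

The acetamido member: `CC(=O)N[CH2:1][CH2:8][Se@@:4](C)=[O:7]>>CC(=O)N[CH:1]=[CH2:8].C[Se:4][OH:7]`

The pair shown is made of two reactions of a single class: each time, from left to right as drawn, a selenoxide syn elimination.

One group is changed between the two: an isopropoxy group in the isopropoxy member, an acetamido group in the acetamido member. On the left of each reaction stands one selenoxide, with this group, H1 and C8 all on C1, and with C8 joined to Se4, which carries a methyl group and O7. On the right stand two molecules: an alkene with C1 and C8 as its double-bonded carbons, and a small selenium compound in which Se4 holds the methyl group and O7, and O7 holds the former H1. H1-O7 forms. H1-C1 and C8-Se4 break. C1-C8 rises to a double bond, and the selenium-oxygen bond, double on the left, is drawn single on the right. On both sides the changed group is bonded directly to C1, an atom whose bonds change, through oxygen in the isopropoxy member and through nitrogen in the acetamido member.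

The four numbers rest on the structures optimised at B3LYP-D3(BJ)/def2-SVP, on which the harmonic frequencies are computed at the same level; which member has the lower, that is the more negative, reaction energy is said only for differences above 1.0 kcal/mol; the reaction energies compared come from the single level B3LYP-D3(BJ)/def2-SVP, for the gas phase; right-hand side less left-hand side, taken between the separate, relaxed molecules of the two sides: that is either member's reaction energy; each free energy is that of ideal gases at 1 atm and 298.15 K; one molecule ends as two in both reactions: translation and rotation are gained at the cost of vibration, a gain of entropy that the free energy counts and the electronic energy does not.

In electronic energy the reaction energy of the isopropoxy member is -0.5 kcal/mol and that of the acetamido member 0.1 kcal/mol; with a difference of 0.6 kcal/mol no lower member is named.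

The isopropoxy member has a reaction energy of -14.7 kcal/mol in free energy, the acetamido member one of -15.9 kcal/mol; the two differ by 1.2 kcal/mol, with the acetamido member the lower.

The acetamido member's reaction energy less the isopropoxy member's equals the energy of an exchange on paper, in which the acetamido member's reaction runs forwards and the isopropoxy member's backwards.

Between electronic energy and free energy the shifts in reaction energy are -14.2 kcal/mol for the isopropoxy member, -16.0 kcal/mol for the acetamido member; with its sign, the difference is +0.6 kcal/mol before and -1.2 kcal/mol after the change, 1.8 kcal/mol apart.

Within the class (67 counted pairs from 71 reactions), a reaction energy shifts by 15.4 kcal/mol in the median, a difference by 0.7 kcal/mol (sizes only); eight in ten differences change by 1.5 kcal/mol at most; a lower member can be named in electronic energy in 49 pairs: in free energy the same member is lower in 42, the other in 1, and the call is too close in 6; this pair was itself counted for the class.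

Looking ahead to the next pair of this class, no correction is applied: the difference in electronic energy is taken over in free energy, and eight times out of ten that misses by 1.5 kcal/mol or less; of the 49 ranked pairs the ranking survives in 42; a difference changes by 0.7 kcal/mol in the median, a reaction energy on its own shifts by 15.4 kcal/mol: at least twice as much; what is measured is the change of the kind of energy, not the error of the harmonic treatment.

This pair: a change of 1.8 kcal/mol in the difference, outside the 1.5 kcal/mol that covers eight pairs in ten; the call is too close in electronic energy; in free energy the lower reaction energy belongs to the acetamido member.

How often such an estimate holds was counted on some computed cases of the class; for further cases it may hold less often.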